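Here is the step you asked about: `[Pd:6]<-1([Br:2])([c:1]2cc(c(O)c(/C=N/CCNC(c3c(cccc3)[OH:4])=O)c2)Br)(<-[CH2:5]=[CH:8]1C#[N:3])<-[P:7](c1ccccc1)(C)C>>[Pd:6]<-12([Br:2])(<-[c:1]3([cH]1c(/C=N/CCNC(=O)c1c([OH:4])cccc1)c(O)c(c3)Br)[CH2:5][C@H:8]2C#[N:3])<-[P:7](C)(C)c1ccccc1`

Walk the starting structure from its far end. Begin at the hydroxyl carrying H4 on the outer benzene ring. Beside that hydroxyl the ring bears an amide carbonyl, and the amide nitrogen leads through two methylene groups to an imine nitrogen. The imine carbon sits on a second benzene ring, which carries a hydroxyl with a bromine beside it. A further carbon of that ring, C1, is bonded to Pd6, and there we reach the metal. Pd6 also carries the alkene C5-C8, and C8 bears a nitrile ending in N3.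

In the starting complex Pd6 bears dimethylphenylphosphine and bromide. An arrow in the drawing shows a ligand atom that lends electrons to the metal, and neighbouring carbons with arrows are held side-on as one unit.

Now your answer in one line. The step is the shift of an aryl carbon from palladium to a bound alkene. In the drawing C1-C5 forms while Pd6-C5 breaks and Pd6-C1 loosens. In the end structure C5 is a methylene bonded to C1 and to C8, and C8, still bearing the nitrile, is bonded to Pd6. The imine, the amide and both hydroxyls look the same in both structures.

OrbMol v2 (a neural network potential) produced the energies and geometries.

The drawing leaves some questions open. Does the alkene have to turn before C1 can meet C5? The alkene starts near the plane of the other ligands, so no turn from an upright form is in the barrier. Which ligand stands across Pd6 from which? At the start C1 stands across Pd6 from Br2, at the end C8 from P7, and no rearranged form was examined. What becomes of the ring that moved? At the end the ring that moved is held side-on by Pd6, through C1 and a neighbouring carbon, drawn as two arrows.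

Now follow the atoms through the three points, beginning with the pair that joins. In the starting form C1-C5 is 2.71 Å, at the top of the barrier 2.01 Å, in the final form 1.52 Å. Then come the two contacts that Pd6 gives up or loosens. Pd6-C1 is 2.03 Å in the starting form and 2.10 Å at the top of the barrier. Pd6-C5 runs from 2.37 Å through 2.34 Å at the top of the barrier to 2.74 Å.

The alkene carbons come next. C8-C5 stands at 1.43 Å at the top of the barrier, against 1.36 Å in the starting form and 1.53 Å in the final form. At the top of the barrier Pd6-C8 is 2.13 Å, in the final form 2.07 Å.

Last come the ligands that stay on the metal. At the top of the barrier Pd6-P7 is 2.31 Å; it is 2.27 Å in the starting form and 2.39 Å in the final form. At the top of the barrier Pd6-Br2 measures 2.47 Å; it is 2.53 Å in the starting form and 2.43 Å in the final form. In the starting form the angle P7-Pd6-Br2 is 91°, at the top of the barrier 91°, in the final form 92°.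

OrbMol v2 approximates ωB97M-V/def2-TZVPD, and a small network taught at this level on like steps corrected the electronic energies.

One more look at the far end of the molecule: does H4 keep its hold on N3? The contact H4···N3 stays at 1.9 Å throughout.

Gas-phase electronic energy is meant, measured from the first minimum.

The step costs a climb of 8.8 kcal/mol to the saddle point.

One initial conformer underlies the barrier.

The end lies 17.8 kcal/mol below the start. The final form then faces 26.6 kcal/mol for the reverse step.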